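`O=[N:1][NH:2][CH2:4][CH3:9]`

Student: If I quote a barrier for this fragmentation, how far does the number depend on the level I name with it?

Tutor: Begin with the ring. At the saddle point the reacting atoms N1, N2, C4 and C9 form a ring of four atoms, and every bond that changes lies in it. The reactant is `O=[N:1][NH:2][CH2:4][CH3:9]`. In it the nitroso nitrogen N1 is bonded to N2, N2 carries the methylene carbon C4, and C4 carries the methyl carbon C9. The products are `[NH:2]=[CH2:4]` and `O=[N:1][CH3:9]`. Reading one side against the other, the methyl group leaves C4 and ends on N1. Written bond by bond: C9-N1 forms, C4-C9 breaks, N2-N1 breaks, and C4-N2 rises to a double bond. The whole step is `O=[N:1][NH:2][CH2:4][CH3:9]>>[NH:2]=[CH2:4].O=[N:1][CH3:9]`.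

The saddle point and the minima on both sides of it were optimised at B3LYP-D3(BJ)/def2-SVP. The other two levels are single points on those structures. What does going to each of them do to the barrier, and how high is the barrier at each level?

One convention comes ahead of the energies: what follows is electronic energy at B3LYP-D3(BJ)/def2-SVP in the gas phase wherever nothing else is named, with each barrier counted from the minimum at the reactant end of the path.

Take the shifts one level at a time. For this saddle point, going from B3LYP-D3(BJ)/def2-SVP to M06-2X/def2-TZVP//B3LYP-D3(BJ)/def2-SVP, in electronic energy in the gas phase, raises the barrier, counted from the minimum at the reactant end of the path, by 4.5 kcal/mol. For the remaining level, going from B3LYP-D3(BJ)/def2-SVP to ωB97M-V/def2-TZVP//B3LYP-D3(BJ)/def2-SVP, in electronic energy in the gas phase, raises the barrier, counted from the minimum at the reactant end of the path, by 3.8 kcal/mol.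

Now the barriers themselves, in the same order of levels. The calculation finds that, keeping the structures of the saddle point and of the minima on both sides as B3LYP-D3(BJ)/def2-SVP gave them, the barrier in electronic energy above the minimum at the reactant end of the path in the gas phase is 85.4 kcal/mol at B3LYP-D3(BJ)/def2-SVP, 90.0 kcal/mol at M06-2X/def2-TZVP and 89.3 kcal/mol at ωB97M-V/def2-TZVP.

You may also ask what separates the two ends of the path. At the geometry's own level the computed result is a 32.7 kcal/mol reaction energy in electronic energy between the minima at the two ends of the path at B3LYP-D3(BJ)/def2-SVP in the gas phase. The next level yields a 30.0 kcal/mol reaction energy in electronic energy between the minima at the two ends of the path at M06-2X/def2-TZVP//B3LYP-D3(BJ)/def2-SVP in the gas phase. With the remaining level comes a 29.6 kcal/mol reaction energy in electronic energy between the minima at the two ends of the path at ωB97M-V/def2-TZVP//B3LYP-D3(BJ)/def2-SVP in the gas phase.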